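Question: which atoms of these two molecules are joined in this step, and what becomes of the bonds around them?

In `CC(C)(C)/[CH:3]=[CH:11]/[N+](=O)[O-]` a tert-butyl group sits on C3 and a nitro group on C11, one at each end of the C3-C11 double bond, and each of these two carbons carries one hydrogen; the two groups stand trans across that bond. In `[cH:10]1[cH:9][cH:2][n:8][n:7][cH:1]1`, the six-membered ring of pyridazine, C1 stands next to N7 and C2 next to N8, with N7 and N8 bonded to each other. C1 and C2 each carry one hydrogen and lie opposite each other in the ring, and the remaining ring atoms, C9 and C10, link C2 to C1 on the other side. The step as drawn is `[cH:10]1[cH:9][cH:2][n:8][n:7][cH:1]1.CC(C)(C)/[CH:3]=[CH:11]/[N+](=O)[O-]>>CC(C)(C)[C@H:3]1[C@@H:2]2[CH:9]=[CH:10][C@@H:1]([N:7]=[N:8]2)[C@@H:11]1[N+](=O)[O-]`. The step drawn here, read from left to right, is a Diels-Alder reaction of an azine with an alkene.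

Two new bonds stand on the product side. C2-C3 forms between the ring carbon next to N8 and the carbon bearing the tert-butyl group, and C1-C11 forms between the ring carbon next to N7 and the carbon bearing the nitro group. No bond between two atoms is gone from the drawing. C3-C11 drops to a single bond. C2-N8, N7-C1, C9-C2 and C10-C1 each drop to a single bond, while N7-N8 and C9-C10 each rise to a double bond. The product, `CC(C)(C)[C@H:3]1[C@@H:2]2[CH:9]=[CH:10][C@@H:1]([N:7]=[N:8]2)[C@@H:11]1[N+](=O)[O-]`, is one bicyclic molecule: C1 and C2 are its bridgeheads, joined by three two-atom bridges, N7-N8, C9-C10 and C3-C11. C1, C2, C3 and C11 are all drawn as stereocentres with a defined configuration.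

The comparison is of electronic energies in the gas phase; only the level of the energy changes: the geometries are those of B3LYP-D3(BJ)/def2-SVP; a reaction energy is the difference between the separate, relaxed molecules of the two sides. From B3LYP-D3(BJ)/def2-SVP to ωB97M-V/def2-TZVP this step's reaction energy goes from -7.3 kcal/mol to -11.3 kcal/mol: a shift of -4.0 kcal/mol. For this class (586 counted steps), the median shift is -3.8 kcal/mol and eight of ten fall between -5.1 kcal/mol and -2.7 kcal/mol; this step, one of those counted, lies inside that span. For a further step in this class, take 3.8 kcal/mol off its reaction energy at B3LYP-D3(BJ)/def2-SVP to estimate the one at ωB97M-V/def2-TZVP, allowing 1.3 kcal/mol, that span's farthest reach from its median; the margin is on the shift between the two levels alone, not on how accurate either level is. For this step the rule yields -7.3 kcal/mol less 3.8 kcal/mol, that is -11.1 kcal/mol, against -11.3 kcal/mol at ωB97M-V/def2-TZVP; 0.2 kcal/mol apart, inside the margin.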